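How high a barrier stands in the way of the step `CS[C:7](=[S:3])[O:4][c:6]1ccc(-c2ccccn2)cc1>>CS[C:7]([S:3][c:6]1ccc(-c2ccccn2)cc1)=[O:4]`? As drawn, from left to right, this step is a 1,3 shift of an aryl group from oxygen to sulfur in O-aryl thiono compounds.

Start with what the drawing demands. In the reactant, C6 is a carbon of a benzene ring and is bonded to O4. O4 is bonded to C7, and C7 carries S3 as a double bond and a methylthio group as well. A pyridine ring sits on the benzene ring, opposite C6. In the product, C6 is bonded to S3 and O4 is a carbonyl oxygen on C7. C6-S3 forms and C6-O4 breaks. O4-C7 rises to a double bond and C7-S3 drops to a single bond.

Three things have to be known. Is there an intermediate on the way? Which of the two bonds at C6 has come further at the saddle point? What happens to the charges on O4 and S3?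

On the shape of the path, the path runs in one stage. The optimised saddle point has C6-S3 at 2.30 Å and C6-O4 at 1.86 Å at the transition state. For scale, the two ends of the path carry C6-O4 measuring 1.39 Å at the reactant end of the path and C6-S3 measuring 1.78 Å at the product end of the path.

Lengths alone are a poor gauge of progress, and bond orders give a second one. In what follows, bond orders are Wiberg bond orders in the IAO basis and charges are IAO charges, at B3LYP-D3(BJ)/def2-SVP. C6-S3 stands at 51% of its change in bond order at the transition state, and C6-O4 stands at 55% of its change in bond order. At the transition state, C6-O4 and C6-S3 are about equally far along. This is a central transition state.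

Now the charges. The calculation places -0.15 e on S3 at the reactant end of the path and -0.04 e on S3 at the transition state. At the other heteroatom it finds -0.29 e on O4 at the reactant end of the path and -0.37 e on O4 at the transition state.

That leaves the height, and whether it hangs on the choice of functional. Unless the sentence names something else, read every energy as enthalpy at ωB97M-V/def2-TZVP on geometries from B3LYP-D3(BJ)/def2-SVP in the gas phase and every barrier as measured from the reactant at its lowest located minimum. With the saddle point and the minima on both sides kept as optimised at B3LYP-D3(BJ)/def2-SVP, the barrier in enthalpy above the reactant at its lowest located minimum in the gas phase comes to 38.0 kcal/mol at B3LYP-D3(BJ)/def2-SVP, 42.0 kcal/mol at M06-2X/def2-TZVP, 36.6 kcal/mol at PBE0-D3(BJ)/def2-TZVP, 39.9 kcal/mol at ωB97X-D/6-311+G(d,p) and 39.6 kcal/mol at ωB97M-V/def2-TZVP.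

Where does the step end? The product lies at a -14.8 kcal/mol reaction energy at ωB97M-V/def2-TZVP//B3LYP-D3(BJ)/def2-SVP in the gas phase, in enthalpy, between the reactant and the product, each at its lowest located minimum.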